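`CC1(N)N[C:7](C)(C)[C:6]1=O.[CH4:5]`

Four atoms, C5, C6, C7 and H5, make up the ring in which the bonds change at the saddle point of this step: `CC1(N)N[C:7](C)(C)[C:6]1=O.[CH4:5]>>CC(N)(N[CH:7](C)C)[C:6](=O)[CH3:5]`. The bonds that change in this step: a carbon-carbon bond forms, a carbon-hydrogen bond forms, a carbon-carbon bond breaks and a carbon-hydrogen bond breaks; the members of its class, steps that start from two molecules, drawn from a public data set and recomputed here, share this pattern. The sorting looks at the changing bonds and at which of them share an atom, at nothing beyond in the molecules; the members hold up to 10 non-hydrogen atoms.

One reactant, `C[C:7]1(C)NC(C)(N)[C:6]1=O`, holds a four-membered ring of three carbons and one nitrogen, and one of those carbons is a ketone carbon. The ring nitrogen bears one hydrogen and has a carbon neighbour on each side. One neighbour is C7, which bears two methyl groups and is bonded to the ketone carbon C6. The other neighbour bears a methyl group and an amino group, and it closes the ring through its own bond to C6. The second reactant, `[CH4:5]`, is methane: C5 is its carbon and H5 is one of its four hydrogens.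

The bond C7-C6 breaks, and the ring opens at that point. In methane, the bond C5-H5 breaks. H5 becomes attached to C7, where the new bond C7-H5 forms. The methane carbon becomes attached to the ketone carbon, where the new bond C5-C6 forms. The product, `[CH3:5][C:6](=O)C(C)(N)N[CH:7](C)C`, is an open chain. New in it are an acetyl group, with C5 as its methyl carbon and C6 as its ketone carbon, and an isopropyl group on the nitrogen, in which C7 bears the former H5.

Both barriers count from the separated molecules, at B3LYP-D3(BJ)/def2-SVP in the gas phase, with geometries and harmonic frequencies of that level; in this class two molecules meet at the saddle point. No vibration is ever at rest; what all of them keep at absolute zero is the zero-point energy, and its change enters the barrier. With zero-point energy the barrier of this step reads 74.1 kcal/mol, in electronic energy 75.2 kcal/mol: they differ by the correction, -1.1 kcal/mol. Counted over 85 of the class's steps, the correction has a median of -1.5 kcal/mol; the middle four fifths reach from -2.5 kcal/mol to -0.6 kcal/mol; the step told here lies inside that range. A margin of 1.0 kcal/mol around the electronic barrier less 1.5 kcal/mol took in at least four in five of these steps: keep it for a further step. Here: 75.2 kcal/mol less 1.5 kcal/mol leaves 73.7 kcal/mol, against 74.1 kcal/mol computed: 0.4 kcal/mol apart, inside the margin.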